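`C[S@@:2](=O)[O:9][CH2:8][C:5](c1ccccn1)=[CH2:3]`

The ring to look at has five atoms at the saddle point: S2, O9, C8, C5 and C3. The step as drawn is `C[S@@:2](=O)[O:9][CH2:8][C:5](c1ccccn1)=[CH2:3]>>C[S@:2](=O)([CH2:3][C:5](c1ccccn1)=[CH2:8])=[O:9]`.

As drawn, from left to right, this step is a [2,3] rearrangement of an allyl sulfinate to an allyl sulfone.

As a synthetic chemist, I read the two ends of the drawing atom by atom. In the starting material, S2 carries a methyl group, one doubly bound oxygen and O9. O9 leads on to the methylene carbon C8, and C8 is attached to C5, which holds the pyridine ring. C5 also carries the terminal methylene carbon C3 through a double bond. In the product, S2 has the same methyl group and the same two oxygens, and its fourth partner is C3.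

Two drawn bonds change in this one step: C3-S2 forms and C8-O9 breaks. C3-C5 drops to a single bond and C5-C8 rises to a double bond, which moves the alkene along the chain. O9-S2 rises to a double bond. The pyridine ring stays on C5 throughout.

The calculation located the saddle point and the minima on both sides at B3LYP-D3(BJ)/def2-SVP in the gas phase. B3LYP/def2-SVP and ωB97X-D/6-311+G(d,p) are single points on those structures. What happens to the barrier on going to each of these two levels? Which way does it shift, and by how much? And how high is the barrier at each level?

Unless the sentence names something else, read every energy as electronic energy at B3LYP-D3(BJ)/def2-SVP in the gas phase and every barrier as measured from the reactant at its lowest located minimum.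

Take the level with the same basis set to begin with. In electronic energy in the gas phase, the change from B3LYP-D3(BJ)/def2-SVP to B3LYP/def2-SVP//B3LYP-D3(BJ)/def2-SVP moves the barrier, counted from the reactant at its lowest located minimum, by 1.0 kcal/mol: the two values count as about the same.

Now the level that has a different functional and a different basis set. In electronic energy in the gas phase, the change from B3LYP-D3(BJ)/def2-SVP to ωB97X-D/6-311+G(d,p)//B3LYP-D3(BJ)/def2-SVP raises the barrier, counted from the reactant at its lowest located minimum, by 3.3 kcal/mol.

Now for the heights themselves: one set of structures, the saddle point and the minima on both sides as optimised at B3LYP-D3(BJ)/def2-SVP, gives a barrier in electronic energy above the reactant at its lowest located minimum in the gas phase of 37.0 kcal/mol at B3LYP-D3(BJ)/def2-SVP, 38.0 kcal/mol at B3LYP/def2-SVP and 40.3 kcal/mol at ωB97X-D/6-311+G(d,p).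

And what about the balance between the sulfinate and the sulfone?

The two end structures carry a reaction energy of 2.0 kcal/mol between the reactant and the product, each at its lowest located minimum, in electronic energy at B3LYP-D3(BJ)/def2-SVP in the gas phase. Next comes a reaction energy of 3.1 kcal/mol between the reactant and the product, each at its lowest located minimum, in electronic energy at B3LYP/def2-SVP//B3LYP-D3(BJ)/def2-SVP in the gas phase. Then comes a reaction energy of -3.7 kcal/mol between the reactant and the product, each at its lowest located minimum, in electronic energy at ωB97X-D/6-311+G(d,p)//B3LYP-D3(BJ)/def2-SVP in the gas phase. Outside that comparison, ωB97M-V/def2-TZVP, which benchmarks usually find more accurate, gives this step a reaction energy of -13.1 kcal/mol on the same geometries.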